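Which bonds have to be made and broken in `CCC/[C:1]([CH:9]=[CH2:4])=[CH:8]/[C:2](C)=[C:5]=O>>CCC[C:1]1=[CH:9][CH2:4][C:5](=O)[C:2](C)=[CH:8]1`?

The step drawn here, read from left to right, is a six-electron ring closure of a dienylketene to a cyclohexa-2,4-dienone.

One bond forms, C4-C5, and no bond breaks.

What stands at the reacting atoms in the dienylketene? C5 is the central carbon of the ketene, double-bonded to oxygen and to C2. C2 carries a methyl group and a single bond to C8. C8 bears one hydrogen and is double-bonded to C1. C1 carries a propyl group and a vinyl group, whose inner carbon is C9 and whose methylene end is C4.

Which drawn bonds change their order? C5-C2 drops to a single bond, C2-C8 rises to a double bond, C8-C1 drops to a single bond, C1-C9 rises to a double bond, and C9-C4 drops to a single bond.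

What is new in the product? It holds a six-membered ring, closed by C4-C5. C5 is now a ketone carbon, and C4 is a ring methylene.

On geometries from B3LYP-D3(BJ)/def2-SVP throughout: electronic energies in the gas phase, with barriers from the reactant at its lowest located minimum. The barrier of this step: 11.0 kcal/mol at B3LYP/def2-SVP; 9.9 kcal/mol at B3LYP-D3(BJ)/def2-SVP; the move, -1.1 kcal/mol. Eight of ten of the 115 steps of its class computed alike show a move between -3.6 kcal/mol and -1.0 kcal/mol, with a median of -2.0 kcal/mol: this step lies inside that span. The barrier at B3LYP-D3(BJ)/def2-SVP of a next step computed alike is estimated by its barrier at B3LYP/def2-SVP with the class's median added, give or take 1.6 kcal/mol: of the steps counted, eight of ten or more bear that out. With nothing added this step's barriers at B3LYP/def2-SVP and at B3LYP-D3(BJ)/def2-SVP lie 1.1 kcal/mol apart; once the median is added the distance is 0.9 kcal/mol (the sum: 9.0 kcal/mol): within the allowance. None of the 115 steps counted is this step.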